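The question is how high the barrier of the step below stands at each level of theory, and how far that number differs from level to level.

The step is drawn as `C[C@H:9]([CH2:5]CCC#N)[N+:8](C)(C)[O-:2]>>C/[CH:9]=[CH:5]/CCC#N.C[N:8](C)[OH:2]`. C9 carries a methyl group and a hydrogen, and it is bonded to N8. N8 bears two further methyl groups and O2, with a formal positive charge on N8 and a formal negative charge on O2. Next to C9 stands C5, a methylene carbon that holds H5 and a chain of two methylene groups ending in the cyano group. As drawn, H5-C5 breaks, C9-N8 breaks and H5-O2 forms, while C5-C9 rises to a double bond. The step drawn here, read from left to right, is a Cope elimination.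

The saddle point and the minima on both sides were optimised at B3LYP-D3(BJ)/def2-SVP, and every other level is a single point on those geometries. What does each single point do to the barrier? How high is the barrier at each level? What reaction energy belongs to each? For all that comes, energies are given in electronic energy at B3LYP-D3(BJ)/def2-SVP in the gas phase and a barrier is counted from the reactant at its lowest located minimum, unless something else is named.

The first single point keeps the basis set of the geometry's own level and changes the functional. From B3LYP-D3(BJ)/def2-SVP to ωB97X-D/def2-SVP//B3LYP-D3(BJ)/def2-SVP the barrier, counted from the reactant at its lowest located minimum, rises by 4.8 kcal/mol; both barriers are in electronic energy in the gas phase. The same functional with another basis set is next. From B3LYP-D3(BJ)/def2-SVP to ωB97X-D/def2-TZVP//B3LYP-D3(BJ)/def2-SVP the barrier, counted from the reactant at its lowest located minimum, rises by 8.8 kcal/mol; both barriers are in electronic energy in the gas phase. A third basis set with that functional comes after it. From B3LYP-D3(BJ)/def2-SVP to ωB97X-D/6-311+G(d,p)//B3LYP-D3(BJ)/def2-SVP the barrier, counted from the reactant at its lowest located minimum, rises by 9.1 kcal/mol; both barriers are in electronic energy in the gas phase. The last single point has a different functional on that third basis set. From B3LYP-D3(BJ)/def2-SVP to M06-2X/6-311+G(d,p)//B3LYP-D3(BJ)/def2-SVP the barrier, counted from the reactant at its lowest located minimum, rises by 10.7 kcal/mol; both barriers are in electronic energy in the gas phase.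

Now the barriers themselves, beginning at the geometry's own level. The optimised saddle point lies at a barrier that comes to 16.9 kcal/mol in electronic energy above the reactant at its lowest located minimum at B3LYP-D3(BJ)/def2-SVP in the gas phase. The first single point yields a barrier that comes to 21.7 kcal/mol in electronic energy above the reactant at its lowest located minimum at ωB97X-D/def2-SVP//B3LYP-D3(BJ)/def2-SVP in the gas phase. For the second, the calculation arrives at a barrier that comes to 25.7 kcal/mol in electronic energy above the reactant at its lowest located minimum at ωB97X-D/def2-TZVP//B3LYP-D3(BJ)/def2-SVP in the gas phase. The third single point has a barrier that comes to 26.0 kcal/mol in electronic energy above the reactant at its lowest located minimum at ωB97X-D/6-311+G(d,p)//B3LYP-D3(BJ)/def2-SVP in the gas phase. The last one yields a barrier that comes to 27.6 kcal/mol in electronic energy above the reactant at its lowest located minimum at M06-2X/6-311+G(d,p)//B3LYP-D3(BJ)/def2-SVP in the gas phase.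

Now the two sides of the step, the alkene with its cyano chain and the hydroxylamine product against the reactant. The geometry's own level has a 4.8 kcal/mol reaction energy in electronic energy between the separate, relaxed molecules of the two sides at B3LYP-D3(BJ)/def2-SVP in the gas phase. The first single point yields a 6.8 kcal/mol reaction energy in electronic energy between the separate, relaxed molecules of the two sides at ωB97X-D/def2-SVP//B3LYP-D3(BJ)/def2-SVP in the gas phase. The second has a 6.0 kcal/mol reaction energy in electronic energy between the separate, relaxed molecules of the two sides at ωB97X-D/def2-TZVP//B3LYP-D3(BJ)/def2-SVP in the gas phase. For the third, the computed value is a 6.8 kcal/mol reaction energy in electronic energy between the separate, relaxed molecules of the two sides at ωB97X-D/6-311+G(d,p)//B3LYP-D3(BJ)/def2-SVP in the gas phase. The last single point yields a 6.4 kcal/mol reaction energy in electronic energy between the separate, relaxed molecules of the two sides at M06-2X/6-311+G(d,p)//B3LYP-D3(BJ)/def2-SVP in the gas phase.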